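`C[C:7](=[O:6])[C:9](c1cccnc1)=[C:1]=[O:5].C[C:8]#[CH:3]>>C[c:7]1[o:6][c:8](C)[cH:3][c:1](=[O:5])[c:9]1-c1cccnc1`

`COC(OC)[C:9](=[C:1]=[O:5])[C:7](C)=[O:6].C[C:8]#[CH:3]>>COC(OC)[c:9]1[c:1](=[O:5])[cH:3][c:8](C)[o:6][c:7]1C`

Taken from left to right as drawn, each of the two reactions is a [4+2] cycloaddition of an alpha-oxoketene with an alkyne to a 4H-pyran-4-one.

The single change between the two structures is the group on C9: the 3-pyridyl member carries a 3-pyridyl group there, the dimethoxymethyl member a dimethoxymethyl group. On the left-hand side of each reaction stand two molecules. One is the alpha-oxoketene, in which C9 is double-bonded to the ketene carbon C1, which bears O5, and single-bonded to the carbonyl carbon C7, which bears O6 and a methyl group. The other is propyne, with a triple bond between C3, which bears hydrogen, and C8, which bears a methyl group. The right-hand side of each reaction is one molecule with a six-membered ring that holds one oxygen. Its ring runs from O6 through C8, C3, C1, C9 and C7 back to O6, with O5 as a carbonyl oxygen on C1. Two bonds form, O6-C8 and C1-C3, and no bond breaks. As drawn, C7-C9 rises to a double bond, O6-C7 and C9-C1 each drop to a single bond, and C8-C3 drops to a double bond. The changed group sits on C9 on both sides, so it stands on an atom whose bonds change. C9 is bonded to C1, one end of the new C1-C3 bond, and on the right-hand side it is the ring atom between C1 and C7.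

The four reaction energies are electronic energies, computed for the gas phase; reaction energies are ranked with their signs, the more negative being the lower, and not ranked at 1.0 kcal/mol or less apart; the same structures, those optimised at B3LYP-D3(BJ)/def2-SVP, are used at both levels; a reaction energy is, for both members, the difference between the separate, relaxed molecules of the two sides, left-hand side subtracted from right-hand side.

The 3-pyridyl member has a reaction energy of -59.7 kcal/mol at M06-2X/def2-TZVP, the dimethoxymethyl member one of -58.5 kcal/mol; the 3-pyridyl member's reaction energy is the lower of the two, by 1.2 kcal/mol.

The 3-pyridyl member's reaction energy at ωB97M-V/def2-TZVP amounts to -60.5 kcal/mol, the dimethoxymethyl member's to -59.5 kcal/mol; the two differ by 1.0 kcal/mol: too close to call.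

On paper, the dimethoxymethyl member's reaction forwards and the 3-pyridyl member's backwards add up to an exchange, whose energy is the dimethoxymethyl member's reaction energy less the 3-pyridyl member's.

On going from M06-2X/def2-TZVP to ωB97M-V/def2-TZVP the reaction energy of the 3-pyridyl member shifts by -0.8 kcal/mol, the one of the dimethoxymethyl member by -1.0 kcal/mol: the difference goes from +1.2 kcal/mol to +1.0 kcal/mol, a change of 0.2 kcal/mol.

The count for this class covers 335 pairs built from 231 reactions: this change of level shifts a reaction energy by 0.5 kcal/mol and the difference within a pair by 0.3 kcal/mol, median sizes; in eight pairs out of ten the difference changes by at most 0.6 kcal/mol; a lower member can be named at M06-2X/def2-TZVP in 215 pairs: at ωB97M-V/def2-TZVP the same member is lower in 203, the other in none, and the call is too close in 12; this pair was itself counted for the class.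

For one more pair from the class, carry the difference at M06-2X/def2-TZVP over unchanged; eight times out of ten the difference at ωB97M-V/def2-TZVP lies within 0.6 kcal/mol of that; the lower member stays the lower in 203 of 215 pairs that can be ranked; for a single reaction energy the median shift is 0.5 kcal/mol: above a difference's 0.3 kcal/mol, yet under twice that; whether either level is right in itself, these counts do not say.

This pair: a change of 0.2 kcal/mol in the difference, within the 0.6 kcal/mol that covers eight pairs in ten; the ranking that can be given at M06-2X/def2-TZVP, with the 3-pyridyl member lower, is too close to call at ωB97M-V/def2-TZVP.

How often such an estimate holds was counted on some computed cases of the class; for further cases it may hold less often.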